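We begin at the reactant end of the path and write the whole step on the board: `O=C1CC[N+:1](=[CH2:2])[N-:7]1.c1cc([C:5]#[CH:3])ccn1>>O=C1CC[N:1]2[CH2:2][CH:3]=[C:5](c3ccncc3)[N:7]12`. Take the left partner, `[CH2:2]=[N+:1]1CCC(=O)[N-:7]1`. Its five-membered ring holds two neighbouring nitrogen atoms. N1 carries the formal positive charge and a double bond out of the ring to the methylene carbon C2. N7 carries the formal negative charge and is joined to N1 and to the carbonyl carbon of the ring. The right partner, `[CH:3]#[C:5]c1ccncc1`, is a pyridine ring with a carbon-carbon triple bond on the ring carbon opposite the ring nitrogen. C5 bears the pyridine ring, and C3, at the free end of the triple bond, bears a hydrogen.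

Now we compare the two sides of the drawing. C2 is joined to C3 on the right, and N7 to C5, so two bonds form: C2-C3 and N7-C5. C2-N1 drops to a single bond, C3-C5 is drawn as a double bond, and the formal charges on N1 and N7 are gone. The pyridine ring stays on C5. The right-hand side, `O=C1CCN2CC=C(c3ccncc3)N12`, has two five-membered rings that share one nitrogen-nitrogen bond.

The step drawn here, read from left to right, is a 1,3-dipolar cycloaddition of an azomethine imine to an alkyne.

Two conventions go on the board beside the drawing. The charges are IAO charges and the bond orders are of Wiberg's kind, in the IAO basis. Unless something else is named, barriers are counted from the complex of the two partners and given in electronic energy, in the gas phase, at B3LYP-D3(BJ)/def2-SVP.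

On the way up, C2 and C3, and N7 and C5, are the atoms to watch, and in the calculation once 25% of the stretch of the path in which the bonds change lies behind, the electronic energy at B3LYP-D3(BJ)/def2-SVP in the gas phase has come to 12.5 kcal/mol above the complex of the two partners; C2-C3 measures 2.19 Å (bond order 0.30), N7-C5 measures 2.56 Å (0.13).

Where does the transition state lie? The transition state comes at 29% of the stretch of the path in which the bonds change.

How high is that saddle point? The calculation gives a barrier of 12.8 kcal/mol at B3LYP-D3(BJ)/def2-SVP in the gas phase, in electronic energy, above the complex of the two partners. Beside it stands a barrier of 16.6 kcal/mol at ωB97M-V/def2-TZVP//B3LYP-D3(BJ)/def2-SVP in the gas phase, in electronic energy, above the complex of the two partners.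

Is this transition state early or late? Early or late is judged here by the bond orders: on average the two forming bonds have come 26% of their way at the transition state (early under 40%, late over 60%), which makes it early; the place on the way, in per cent of the stretch, is a second measure.

Which of the two new bonds has come further there? At the transition state, N7-C5 is less advanced than C2-C3.

And do C2-C3 and N7-C5 change together, or one after the other? Along the path C2-C3 changes before N7-C5. Along the path the bonds change in one stage. Taking the two labels in turn, C2-C3 is half changed at 35% of the stretch of the path in which the bonds change, and N7-C5 is half changed at 69% of that stretch.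

Then we return to C2-C3 and N7-C5: once 76% of the stretch of the path in which the bonds change lies behind, the electronic energy at B3LYP-D3(BJ)/def2-SVP in the gas phase has come to 11.8 kcal/mol below the complex of the two partners; C2-C3 measures 1.55 Å (bond order 0.95), N7-C5 measures 1.92 Å (0.63).

Then, from the point at 76% of that stretch the energy has 38.4 kcal/mol yet to fall to the minimum at the product end of the path. For the whole step the calculation finds a reaction energy of -50.2 kcal/mol at B3LYP-D3(BJ)/def2-SVP in the gas phase, in electronic energy, between the minima at the two ends of the path.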